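Take a look at the step in front of you: `C[C:2](=[CH2:6])[C:3](F)=[CH2:7].CCOC[CH:8]=[O:4]>>CCOC[C@H:8]1[CH2:6][C:2](C)=[C:3](F)[CH2:7][O:4]1`. What sits on the reacting atoms? In the first molecule, C2 carries a methyl group and C3 carries a fluorine atom. C6 is the methylene end on C2, and C7 is the methylene end on C3. In the second molecule, C8 is the aldehyde carbon, it carries an ethoxymethyl group, and O4 is its oxygen.

Which bonds have to change? C6-C8 forms and C7-O4 forms, and a ring closes. C2-C3 rises to a double bond. C6-C2 drops to a single bond, C3-C7 drops to a single bond, and C8-O4 drops to a single bond. As drawn, from left to right, this step is a hetero-Diels-Alder reaction of a diene with a heterodienophile.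

Where do the structures come from? The saddle point and the minima on both sides were optimised at B3LYP-D3(BJ)/def2-SVP. At the saddle point the reacting atoms form a ring of six atoms, and the shape is endo. Every other level you meet here is a single point on those structures. So ask yourself two things. How high is this saddle point? And how far does that number differ from level to level?

Let's fix the convention: unless something else is named, an energy here is an electronic energy at B3LYP-D3(BJ)/def2-SVP in the gas phase and a barrier is counted from the separated molecules. Start with the level that keeps the basis set, B3LYP/def2-SVP. In electronic energy in the gas phase, the change from B3LYP-D3(BJ)/def2-SVP to B3LYP/def2-SVP//B3LYP-D3(BJ)/def2-SVP raises the barrier, counted from the separated molecules, by 9.0 kcal/mol. Now change functional and basis set at once, to ωB97X-D/def2-TZVP. In electronic energy in the gas phase, the change from B3LYP-D3(BJ)/def2-SVP to ωB97X-D/def2-TZVP//B3LYP-D3(BJ)/def2-SVP raises the barrier, counted from the separated molecules, by 7.5 kcal/mol.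

So what are the barriers themselves? For this saddle point, one set of structures, the saddle point and the minima on both sides as optimised at B3LYP-D3(BJ)/def2-SVP, gives a barrier in electronic energy above the separated molecules in the gas phase of 18.4 kcal/mol at B3LYP-D3(BJ)/def2-SVP, 27.4 kcal/mol at B3LYP/def2-SVP and 25.9 kcal/mol at ωB97X-D/def2-TZVP.

And the two sides of the step? Here you look at the minima alone, the separated molecules on the left and the ring product on the right. The geometry's own level gives a -27.8 kcal/mol reaction energy in electronic energy between the separate, relaxed molecules of the two sides at B3LYP-D3(BJ)/def2-SVP in the gas phase. Single points on those minima give a -21.4 kcal/mol reaction energy in electronic energy between the separate, relaxed molecules of the two sides at B3LYP/def2-SVP//B3LYP-D3(BJ)/def2-SVP in the gas phase. The remaining level gives a -25.9 kcal/mol reaction energy in electronic energy between the separate, relaxed molecules of the two sides at ωB97X-D/def2-TZVP//B3LYP-D3(BJ)/def2-SVP in the gas phase.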